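Begin with the drawing, and look at what sits on the reacting atoms: `c1coc([C:10]#[N+:8][CH-:6][C:5]2=[C:1]([CH3:2])CCCC2)c1>>c1coc(/[CH:10]=[N:8]/[CH:6]=[C:5]2/CCCC[C:1]2=[CH2:2])c1`. On the left, C10 carries a furan ring and is bonded to N8, which bears the formal positive charge. N8 is bonded to C6, which has one hydrogen and bears the formal negative charge. C6 is attached to C5, and C5 is double-bonded to C1 within a carbocycle. That ring has six members. What sits on C1? A methyl group, C2, and H2 is one of its three hydrogens.

As drawn, from left to right, this step is a [1,6] shift of hydrogen from a methyl group, cis to the dipole on the far carbon of the vinyl group, to the nitrile carbon of a C-vinyl nitrile ylide, giving a 2-azatriene.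

What must change in the drawing? H2-C10 forms and H2-C2 breaks. C2-C1 rises to a double bond. C5-C6 rises to a double bond too. C1-C5 drops to a single bond, and N8-C10 drops from a triple to a double bond.

Now you have three questions to put. How high is the barrier to this move of H2? From which starting point is that barrier counted? And what happens to the number when you keep the geometries and change the level?

One convention covers the energies from here on: unless the sentence names something else, read every energy as electronic energy at ωB97M-V/def2-TZVP on geometries from B3LYP-D3(BJ)/def2-SVP in the gas phase and every barrier as measured from the reactant at its lowest located minimum. For this saddle point, the calculation gives a barrier of 16.5 kcal/mol above the reactant at its lowest located minimum, in electronic energy at ωB97M-V/def2-TZVP//B3LYP-D3(BJ)/def2-SVP in the gas phase.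

Where does the count begin? The reactant at its lowest located minimum is one zero. A second starting point is the minimum at the reactant end of the path, and counting from it you get a barrier of 14.9 kcal/mol above the minimum at the reactant end of the path, in electronic energy at ωB97M-V/def2-TZVP//B3LYP-D3(BJ)/def2-SVP in the gas phase.

Now hold the geometries and vary the level. Side by side, the barrier in electronic energy above the reactant at its lowest located minimum in the gas phase, always with the saddle point and the minima on both sides as optimised at B3LYP-D3(BJ)/def2-SVP, comes to 13.3 kcal/mol at B3LYP-D3(BJ)/def2-SVP, 15.1 kcal/mol at ωB97X-D/6-311+G(d,p), 14.4 kcal/mol at ωB97X-D/def2-SVP and 16.5 kcal/mol at ωB97M-V/def2-TZVP. Set against the level of the geometries themselves, going from B3LYP-D3(BJ)/def2-SVP to ωB97X-D/6-311+G(d,p)//B3LYP-D3(BJ)/def2-SVP, in electronic energy in the gas phase, raises the barrier, counted from the reactant at its lowest located minimum, by 1.8 kcal/mol. In the same comparison, going from B3LYP-D3(BJ)/def2-SVP to ωB97X-D/def2-SVP//B3LYP-D3(BJ)/def2-SVP, in electronic energy in the gas phase, raises the barrier, counted from the reactant at its lowest located minimum, by 1.1 kcal/mol.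

Where does the step lead? It ends at the product `C=C1CCCC/C1=C/N=C/c1ccco1`. The step has a reaction energy that comes to -17.7 kcal/mol between the minima at the two ends of the path, in electronic energy at ωB97M-V/def2-TZVP//B3LYP-D3(BJ)/def2-SVP in the gas phase. The same step has a reaction energy that comes to -12.9 kcal/mol between the minima at the two ends of the path, in electronic energy at B3LYP-D3(BJ)/def2-SVP in the gas phase.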